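In `C[C@H](c1ccccc1F)[CH:8]=[O+:7][BH-:3](C)C>>C[C@H](c1ccccc1F)[CH2:8][O:7][B:3](C)C`, H3-C8 forms and B3-H3 breaks, and that carries the hydrogen H3 from boron to carbon. C8-O7 drops to a single bond in the same step. The reactant is one molecule, an aldehyde held to dimethylborane through its oxygen. O7 carries a formal positive charge, is double-bonded to C8 and is singly bonded to B3. B3 carries a formal negative charge and has four substituents: O7, H3 and two methyl groups. C8 has one hydrogen of its own, and its remaining bond goes to a saturated carbon. That neighbouring carbon is a stereocentre with a hydrogen, a methyl group and an aromatic ring. The ring is a benzene ring with one fluorine, on the ring carbon next to the point of attachment. The product is an alkoxydimethylborane with no formal charges. C8 now bears two hydrogens, the former H3 among them, O7 has single bonds to C8 and B3, and B3 has three substituents.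

As drawn, this reaction is a hydride shift from boron to carbon in the Lewis adduct of a borane and a carbonyl compound; a card (a summary in numbers, counted over reactions of one class) of that class is counted over 31 such reactions that we have computed ourselves; they all start from the adduct of an aldehyde whose formyl group stands on an aromatic ring, a propanal or 2-methylpropanal with an aromatic ring at position 2, or a ketone with an aromatic ring and a saturated carbon on its carbonyl carbon, and borane or dimethylborane, and have their barrier counted from that adduct, not from the free reactants; their size: 13 to 18 non-hydrogen atoms in all. Energies are electronic energies at ωB97M-V/def2-TZVP//B3LYP-D3(BJ)/def2-SVP in the gas phase; a barrier counts from the minimum at the reactant end of the path. The card's barriers: median 13.2 kcal/mol; eight in ten from 10.1 kcal/mol to 13.5 kcal/mol. With each member left out in turn, the median of the others misses its barrier by 1.3 kcal/mol on the mean and comes within two kcal/mol for 71% of them. The other members' median gives this reaction 13.2 kcal/mol. For this reaction the calculation gives a barrier of 10.7 kcal/mol. Against the card's middle eight tenths this barrier lies inside the span. The estimate came out 2.5 kcal/mol too high, a miss larger than the card's mean error of 1.3 kcal/mol. At the saddle point, the card has H3-C8 between 1.93 Å and 2.16 Å in eight of ten reactions and estimates 2.07 Å; calculated: 1.94 Å; the card has B3-H3 between 1.24 Å and 1.26 Å in eight of ten reactions and estimates 1.24 Å; calculated: 1.26 Å.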